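`Fc1ccc([C:5]#[N+:7][CH2-:6])cc1.C[Se][CH:8]=[CH2:3]`

Are C5-C8 and C6-C3 the two bonds to be made in `Fc1ccc([C:5]#[N+:7][CH2-:6])cc1.C[Se][CH:8]=[CH2:3]>>C[Se][C@@H:8]1[C:5](c2ccc(F)cc2)=[N:7][CH2:6][CH2:3]1`, and does any bond have to break?

As drawn, from left to right, this step is a 1,3-dipolar cycloaddition of a nitrile ylide to an alkene.

Two bonds form, C5-C8 and C6-C3, and the drawing breaks none. C8-C3 drops to a single bond.

What does each molecule bring to these bonds? The nitrile ylide `[CH2-:6][N+:7]#[C:5]c1ccc(F)cc1` offers a chain of three atoms: C5, N7 and C6. C5 carries a para-fluorophenyl group and is triply bonded to N7, which bears the formal positive charge. C6, bonded to N7, is a methylene end with the formal negative charge.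

The alkene `[CH2:3]=[CH:8][Se]C` offers C8 and C3. C8 bears one hydrogen and a methylselenyl group, and C3 is a terminal methylene carbon.

What is new in the product `C[Se][C@H:8]1[CH2:3][CH2:6][N:7]=[C:5]1c1ccc(F)cc1`? It holds a five-membered ring of C8, C5, N7, C6 and C3, with a double bond between C5 and N7 and no formal charges. C8 now bears the methylselenyl group and its hydrogen on the ring, C5 bears the aryl group, and C6 and C3 are ring methylene carbons.

The two barriers told here count from the separated molecules; in this class two molecules meet at the saddle point; all at B3LYP-D3(BJ)/def2-SVP in the gas phase, the geometries and harmonic frequencies too. To the electronic barrier is added the change in zero-point energy, the energy that a molecule's vibrations keep even at absolute zero. This step's barrier: 4.6 kcal/mol in electronic energy, 5.3 kcal/mol with zero-point energy; the correction is +0.7 kcal/mol. +1.2 kcal/mol is the median correction over 250 of the class's steps, and +0.9 kcal/mol to +1.6 kcal/mol holds four in five of them; the step told here lies under that range. To estimate a further step of this class, add 1.2 kcal/mol to its electronic barrier and expect to be within 0.4 kcal/mol, as for at least four in five counted steps. Applied here the rule yields 5.8 kcal/mol, the calculation 5.3 kcal/mol; that leaves 0.5 kcal/mol, which is outside the margin.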